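Let us start with what is drawn on the board. The diene `[CH2:8]=[CH:6][C:9](=[CH2:4])OC` carries a methoxy group on C9, an inner carbon of the four-carbon chain, and C9 is joined to the methylene end C4 and to C6. The other methylene end, C8, hangs on C6 and has only hydrogens beside it. The partner `C[N:1]=[O:2]` is a nitroso compound with a methyl group on N1 and nothing on O2. In the product `CO[C:9]1=[CH:6][CH2:8][O:2][N:1](C)[CH2:4]1` we find a ring of six atoms. Two bonds form, C4-N1 and C8-O2. C9-C6 rises to a double bond, while C4-C9 drops to a single bond, C6-C8 drops to a single bond and N1-O2 drops to a single bond. The methoxy group ends up on the ring double bond. At the saddle point the reacting atoms form a ring of six atoms, and its shape is exo.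

What would one say with only these drawings? The forecaster reasoned that the methoxy group pushes electron density toward C4 and that nitrogen is the electrophilic end of the nitroso group. It reasoned that this pairing of polarities should make the step easier than an all-carbon cycloaddition. The forecaster thought that the nitrogen-oxygen pi bond is cheap to give up. For the reaction energy it expected a strong release from trading two pi bonds for two sigma bonds to carbon, and it expected the weak nitrogen-oxygen single bond to hold that release back somewhat.

Now we need energies, and we fix our convention: the level is ωB97M-V/def2-TZVP//B3LYP-D3(BJ)/def2-SVP in the gas phase and the energies are given in electronic energy, unless something else is named; a barrier is counted from the separated molecules. For this saddle point the calculation finds a barrier in electronic energy above the separated molecules at ωB97M-V/def2-TZVP//B3LYP-D3(BJ)/def2-SVP in the gas phase that comes to 23.6 kcal/mol. On the height of the climb, the blind forecast of 13.0 kcal/mol for the barrier in electronic energy above the separated molecules at ωB97M-V/def2-TZVP//B3LYP-D3(BJ)/def2-SVP in the gas phase came out 10.6 kcal/mol too low. Across the whole step we have a -35.2 kcal/mol reaction energy in electronic energy between the separate, relaxed molecules of the two sides at ωB97M-V/def2-TZVP//B3LYP-D3(BJ)/def2-SVP in the gas phase. The blind forecast of -30.0 kcal/mol for the reaction energy in electronic energy between the separate, relaxed molecules of the two sides at ωB97M-V/def2-TZVP//B3LYP-D3(BJ)/def2-SVP in the gas phase came out 5.2 kcal/mol too high.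

That was the bare electronic number, and we walk on from there through the kinds of energy. Zero-point energy is the vibrational energy that a molecule keeps even in its lowest vibrational state. Here going from electronic energy to electronic energy with zero-point energy at B3LYP-D3(BJ)/def2-SVP in the gas phase raises the barrier, counted from the separated molecules, by 2.0 kcal/mol. Next, going from electronic energy to enthalpy at B3LYP-D3(BJ)/def2-SVP in the gas phase moves the barrier, counted from the separated molecules, by 1.0 kcal/mol, which counts as about the same. Then comes the free energy, where going from electronic energy to free energy (harmonic, 1 atm) at B3LYP-D3(BJ)/def2-SVP in the gas phase raises the barrier, counted from the separated molecules, by 14.7 kcal/mol. With the other treatment of the low modes we get a barrier in free energy (low modes after Grimme, 1 atm) above the separated molecules at ωB97M-V/def2-TZVP//B3LYP-D3(BJ)/def2-SVP in the gas phase that comes to 38.5 kcal/mol. Last on the board is the standard state, and there we write down a barrier in free energy (harmonic, 1 M) above the separated molecules at ωB97M-V/def2-TZVP//B3LYP-D3(BJ)/def2-SVP in the gas phase that comes to 36.4 kcal/mol.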